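`COC(=O)c1ccc([C:1]#[N+:8][CH-:5][C:2](C)=[CH2:7])cc1>>COC(=O)c1ccc([C:1]2=[N:8][CH:5]=[C:2](C)[CH2:7]2)cc1`

`C[C:2](=[CH2:7])[CH-:5][N+:8]#[C:1]C1CCCC1>>C[C:2]1=[CH:5][N:8]=[C:1](C2CCCC2)[CH2:7]1`

Taken from left to right as drawn, each of the two reactions is a 1,5-electrocyclisation of a C-vinyl nitrile ylide.

Single change between the two: the group on C1, a 4-(methoxycarbonyl)phenyl group in the 4-(methoxycarbonyl)phenyl member, a cyclopentyl group in the cyclopentyl member. Left-hand side, both members: an open chain with a formal plus on N8 and a formal minus on C5. C1 is triple-bonded to N8, N8 singly bonded to C5, C5 carries one hydrogen and is bonded to C2, and C2 bears a methyl group and is double-bonded to the terminal methylene carbon C7. Right-hand side, both members: a neutral five-membered ring. Going round it: C1, N8, C5, C2, C7, and back to C1.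

Bond changes, told once for both. C1-C7 forms and closes the ring; it is the one new bond. C5-C2 rises to a double bond. C2-C7 drops to a single bond. C1-N8 is triple on the left and double on the right. Nothing breaks outright, and the formal charges on N8 and C5 are gone.

Where the changed group sits: on C1 itself, on both sides, an atom whose bonds change. On the left C1 is the chain end, bonded to the group and N8; on the right it is a ring atom, bonded to the group, N8 and C7. In the 4-(methoxycarbonyl)phenyl member a benzene ring carbon is the atom on C1, and the ester group stands para to it, further off. In the cyclopentyl member a ring carbon of the cyclopentyl group is the atom on C1.

Both reaction energies are defined alike: the difference between the reactant and the product, each at its lowest located minimum, with the left-hand side subtracted; neither kind of energy has structures of its own: structures and harmonic frequencies are those of B3LYP-D3(BJ)/def2-SVP; lower means more negative or less positive, and a lower member is named only where the two differ by more than 1.0 kcal/mol; the reaction energies compared come from the single level B3LYP-D3(BJ)/def2-SVP, for the gas phase; in the free energies the temperature is 298.15 K and each molecule is an ideal gas at 1 atm.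

In electronic energy the reaction energy of the 4-(methoxycarbonyl)phenyl member is -43.3 kcal/mol and that of the cyclopentyl member -40.2 kcal/mol: a difference of 3.1 kcal/mol, and the 4-(methoxycarbonyl)phenyl member lies lower.

The 4-(methoxycarbonyl)phenyl member has a reaction energy of -39.4 kcal/mol in free energy, the cyclopentyl member one of -37.7 kcal/mol: a difference of 1.7 kcal/mol, and the 4-(methoxycarbonyl)phenyl member lies lower.

The difference, the cyclopentyl member's reaction energy less the 4-(methoxycarbonyl)phenyl member's, is itself a reaction energy: that of a formal exchange, the cyclopentyl member's reaction run forwards and the 4-(methoxycarbonyl)phenyl member's run backwards.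

On going from electronic energy to free energy the reaction energy of the 4-(methoxycarbonyl)phenyl member shifts by +3.9 kcal/mol, the one of the cyclopentyl member by +2.5 kcal/mol; the difference was +3.1 kcal/mol and becomes +1.7 kcal/mol: a change of 1.4 kcal/mol.

For this class the count runs over 121 pairs, which draw on 108 reactions: the median sizes are 3.9 kcal/mol for the shift of a reaction energy and 0.7 kcal/mol for the change of a difference; in eight pairs out of ten the change stays at 1.1 kcal/mol or less; of 82 pairs with a lower member in electronic energy, that member is still the lower in free energy in 79, the other one in none, and the call is too close in 3; this pair is one of the pairs counted for the class.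

For a pair of the class that was not counted, no correction is applied: the difference in electronic energy is taken over in free energy, and eight times out of ten that misses by 1.1 kcal/mol or less; in 79 of the 82 ranked pairs the lower member stays the same; a difference changes by 0.7 kcal/mol in the median, a reaction energy on its own shifts by 3.9 kcal/mol: at least twice as much; the 1.1 kcal/mol reflects how the differences scatter, not how accurate the harmonic treatment is.

For this pair the rule is off by 1.4 kcal/mol, a miss outside the 1.1 kcal/mol that covers eight pairs in ten; the ranking is the same both times: the 4-(methoxycarbonyl)phenyl member lies lower in electronic energy and in free energy.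

How often such an estimate holds was counted on some computed cases of the class; for further cases it may hold less often.

B3LYP-D3(BJ)/def2-SVP puts the electronic reaction energies too high: on the same geometries ωB97M-V/def2-TZVP gives -51.0 kcal/mol for the 4-(methoxycarbonyl)phenyl member and -48.8 kcal/mol for the cyclopentyl member.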